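A: The forecaster saw the structures, the bonds that change, the level, the medium and the question asked, and it saw no number of the calculation.

B: Which structures?

A: This reaction: `C[Se@:9](=[O:6])[C:4](C)(C)[CH2:7]c1cccnc1>>C[Se:9][OH:6].C[C:4](C)=[CH:7]c1cccnc1`.

B: What kind of step is that?

A: The step drawn here, read from left to right, is a selenoxide syn elimination.

B: Go through the atoms for me.

A: Selenium Se9 carries a methyl group, the oxygen O6 and the carbon C4. C4 bears two methyl groups. Its neighbour C7 bears the pyridine ring and the hydrogen H7. In the drawing H7-O6 forms, H7-C7 breaks and C4-Se9 breaks, and C7-C4 rises to a double bond while Se9-O6 drops to a single bond. One product holds Se9, O6 and H7, and the other is the alkene.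

B: How would one reason from there to a barrier?

A: The forecaster pictured O6 acting as an internal base. It reasoned that all three bond changes should happen in one event with no ionic intermediate. The forecaster thought the fully substituted C4 should weaken the carbon-selenium bond. It reasoned that the pyridine ring should make H7 more acidic and should stabilize the developing double bond by conjugation. It expected the trisubstituted conjugated alkene to lend stabilization to the transition state.

B: Was anything expected to work against that?

A: It expected some cost in bringing O6 syn to H7. The forecaster concluded that the barrier should stay below that of an unactivated alkyl selenoxide.

B: And the shape of the transition state?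

A: The forecaster expected H7 to sit roughly midway in its transfer. It expected H7 slightly closer to O6 than to C7 because O6 should be the smaller and harder acceptor and the ring should already loosen the bond to carbon. The forecaster judged that the hydrogen transfer should define the position of the transition state, and that this position should be central.

B: Then over to the calculation. What are its terms for energies?

A: The terms are these: unless something else is named, an energy here is a free energy (harmonic, 1 M) at ωB97X-D/def2-TZVP on geometries from B3LYP-D3(BJ)/def2-SVP in the gas phase and a barrier is counted from the reactant at its lowest located minimum.

B: How high is the climb?

A: The calculation gives a barrier of 21.8 kcal/mol at ωB97X-D/def2-TZVP//B3LYP-D3(BJ)/def2-SVP in the gas phase, in free energy (harmonic, 1 M), above the reactant at its lowest located minimum. The blind forecast of 20.0 kcal/mol for the barrier in free energy (harmonic, 1 M) above the reactant at its lowest located minimum at ωB97X-D/def2-TZVP//B3LYP-D3(BJ)/def2-SVP in the gas phase proved 1.8 kcal/mol too low, which counts as a hit.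

B: And across the whole step?

A: There the computed value is a reaction energy of -11.8 kcal/mol at ωB97X-D/def2-TZVP//B3LYP-D3(BJ)/def2-SVP in the gas phase, in free energy (harmonic, 1 M), between the separate, relaxed molecules of the two sides.

B: Now the saddle point itself. What motion does it carry?

A: It has a single imaginary frequency of 837i cm-1. In that motion, H7-O6 makes up 56% of the stretching of the three forming and breaking bonds in the imaginary mode, while H7-C7 makes up 44% of the stretching of the three forming and breaking bonds in the imaginary mode. For the carbon-selenium bond, C4-Se9 makes up 1% of the stretching of the three forming and breaking bonds in the imaginary mode. The four atoms H7, C7, C4 and Se9 give an angle H7-C7-C4-Se9 of -4° at the transition state.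

B: Where does the hydrogen stand on the carbon side?

A: That side runs from H7-C7 at 1.10 Å at the reactant end of the path to H7-C7 at 1.29 Å at the transition state. The forecast of 1.35 Å for H7-C7 proved 0.06 Å too long, which counts as a hit.

B: On the oxygen side?

A: The optimised path spans H7-O6 at 1.33 Å and H7-O6 at 0.98 Å at the product end of the path. The blind forecast of 1.25 Å for H7-O6 at the transition state proved 0.08 Å too short, which counts as a hit.

B: And the bond to selenium?

A: The computed path has C4-Se9 at 2.05 Å at the reactant end of the path and C4-Se9 at 2.58 Å at the transition state.

B: Lengths are one measure. What is the other?

A: Electron counts, and the convention is this: bond orders are Wiberg bond orders in the IAO basis and charges are IAO charges, at B3LYP-D3(BJ)/def2-SVP. The saddle point carries a bond order of 0.37 for H7-O6 at the transition state, a bond order of 0.52 for H7-C7 and a bond order of 0.39 for C4-Se9. Beside these stands a bond order of 1.26 for C7-C4.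

B: What do the atoms at the heart of the event carry?

A: Selenium goes from a charge of 1.05 e on Se9 at the reactant end of the path to a charge of 0.65 e on Se9 at the transition state. The oxygen goes from a charge of -0.88 e on O6 at the reactant end of the path to a charge of -0.73 e on O6 at the transition state. On the carbon that loses selenium, the values are a charge of -0.07 e on C4 at the reactant end of the path and a charge of 0.08 e on C4 at the transition state.

B: Put the bond orders on a common scale.

A: H7-O6 has covered 43% of the way to its product bond order, and H7-C7 has covered 45% of the way to its product bond order. C4-Se9 has covered 50% of the way to its product bond order. On average the three forming and breaking bonds stand at 46% of their change in bond order. The path also comes with a synchronicity of 0.95 at the transition state.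

B: Finally, where on the path does the saddle point stand?

A: The blind forecast that the transition state would be central holds: the saddle point is central.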